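`COC(=O)[N-:7]/[N+:1](C)=[N:9]/C.C/[CH:6]=[CH:2]\C>>COC(=O)[N:7]1[N:1](C)[N:9](C)[C@H:6](C)[C@@H:2]1C`

`CC(=O)[N-:7]/[N+:1](C)=[N:9]/C.C/[CH:6]=[CH:2]\C>>CC(=O)[N:7]1[N:1](C)[N:9](C)[C@@H:6](C)[C@H:2]1C`

One class holds both reactions shown: taken from left to right as drawn, either one is a 1,3-dipolar cycloaddition of an azimine to an alkene.

The methoxycarbonyl member and the acetyl member use the same alkene and the same nitrogen chain. On the left-hand side of each stand two molecules: an open chain of three nitrogens, N7, N1 and N9, with a methyl group on N1 and another on N9, and a separate alkene whose double bond joins C6 and C2, each of those carbons carrying a methyl group. The chain is drawn with a negative charge on N7, a positive charge on N1 and a double bond between N1 and N9. On the right-hand side of each stands one molecule, a saturated ring of five atoms running N7, N1, N9, C6, C2 and back to N7, with no formal charges. Two bonds form: N9-C6 and N7-C2. N9-N1 drops to a single bond, and C6-C2 drops to a single bond. The one changed group is the group on N7: a carbonyl carbon bearing a methoxy group in the methoxycarbonyl member, and a carbonyl carbon bearing a methyl group in the acetyl member. On both sides this group sits directly on N7, an atom that gains a new bond, and the methoxy or methyl part lies one atom away from N7, on the carbonyl carbon.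

The structures of reactants and products were optimised once, in the gas phase, and both media use them; neither the kind of energy nor the level changes: each number is an electronic reaction energy at B3LYP-D3(BJ)/def2-SVP; either member's reaction energy is a difference between the separate, relaxed molecules of the two sides: right-hand side less left-hand side; lower means more negative or less positive, and a lower member is named only where the two differ by more than 1.0 kcal/mol. The methoxycarbonyl member has a reaction energy of -40.7 kcal/mol in the gas phase, the acetyl member one of -48.6 kcal/mol, so that the acetyl member lies 7.9 kcal/mol lower. In a conductor-like polarizable continuum model of toluene the reaction energy of the methoxycarbonyl member is -38.3 kcal/mol and that of the acetyl member -45.8 kcal/mol; the difference comes to 7.5 kcal/mol, and the lower value belongs to the acetyl member. Subtracting the methoxycarbonyl member's reaction energy from the acetyl member's gives the energy of a formal exchange: the acetyl member's reaction forwards, the methoxycarbonyl member's backwards. The step from the gas phase to the conductor-like model of toluene changes the reaction energy of the methoxycarbonyl member by +2.4 kcal/mol and that of the acetyl member by +2.8 kcal/mol; with its sign, the difference is -7.9 kcal/mol before and -7.5 kcal/mol after the change, 0.4 kcal/mol apart. The count for this class covers 289 pairs built from 214 reactions: a pair's difference changes by a median of 0.5 kcal/mol, against 3.3 kcal/mol for a reaction energy alone, both as sizes; in eight pairs out of ten the change is 0.9 kcal/mol or less; ranking is possible in the gas phase for 224 pairs: in the conductor-like model of toluene the ranking comes out the same in 207, opposite in none, too close to call in 17; this pair is part of that count. If the pair is a new one of this class, estimate the difference in the conductor-like model of toluene by the one in the gas phase; eight times out of ten the two lie within 0.9 kcal/mol; in 207 of the 224 ranked pairs the lower member stays the same; one reaction energy alone shifts by 3.3 kcal/mol in the median, at least double the 0.5 kcal/mol of a difference; the 0.9 kcal/mol reflects how the differences scatter, not how accurate the continuum model is. In this pair the difference changes by 0.4 kcal/mol, within the rule's 0.9 kcal/mol; in the gas phase as in the conductor-like model of toluene, the lower reaction energy belongs to the acetyl member.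

How often such an estimate holds was counted on some computed cases of the class; for further cases it may hold less often.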